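`O[CH:4]=[O:7].O=[CH:2][OH:9]`

Student: What happens to the barrier of this double hydrogen transfer when the hydroxy group on C4 is replaced by an amino group?

Let us read the structures. In the hydroxy member the reaction is `O[CH:4]=[O:7].O=[CH:2][OH:9]>>O[CH2:4][OH:7].O=[C:2]=[O:9]`, and in the amino member it is `O=[CH:2][OH:9].N[CH:4]=[O:7]>>O=[C:2]=[O:9].N[CH2:4][OH:7]`. One partner is the same in both: it gives up H2 from C2 and H9 from O9 and leaves as `O=[C:2]=[O:9]`. Four bonds are at stake: C4-H2 forms, O7-H9 forms, H2-C2 breaks and O9-H9 breaks. The reacting atoms form a ring of six atoms. The group that varies sits directly on C4, an atom that gains a bond, and next to O7.

From the structures alone, the forecaster reasoned that the bond from hydrogen to carbon would be the hard part of the transfer. It reasoned that an amino group would share its lone pair with the carbonyl group more strongly than a hydroxy group, so that C4 should be less ready to take up H2. The forecaster thought that the extra basicity at O7 could not make up for this. It also expected the amino product side to be less favourable.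

Now the energies, and a word on convention: barriers are counted from the complex of the two partners; unless something else is named they are given in electronic energy, in the gas phase, at ωB97M-V/def2-TZVP//B3LYP-D3(BJ)/def2-SVP. For the two climbs, the calculation gives that the barrier in electronic energy above the complex of the two partners at ωB97M-V/def2-TZVP//B3LYP-D3(BJ)/def2-SVP in the gas phase of the hydroxy member and that of the amino member lie 0.7 kcal/mol apart, which counts as about the same. On the ranking of the two members: the blind forecast that the hydroxy member would have the lower barrier does not hold: the barrier in electronic energy above the complex of the two partners at ωB97M-V/def2-TZVP//B3LYP-D3(BJ)/def2-SVP in the gas phase for the amino member, 42.1 kcal/mol, and that for the hydroxy member, 42.8 kcal/mol, are about the same.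

Next, the transition states; the bond orders are of Wiberg's kind, in the IAO basis and the charges are IAO charges, at B3LYP-D3(BJ)/def2-SVP. The varied group stands on C4. For that atom the calculation gives that the charge on C4 at the transition state of the amino member, 0.25 e, is more negative than that at the transition state of the hydroxy member, 0.34 e. For the bonds to H2 and several charges, the two members are about the same in the share of its change in bond order that C4-H2 has made, the share of its change in bond order that H2-C2 has made, the charge on H2, the charge on C2, the charge on H9 and the charge on O7, all at the transition state. Then the proton: the share of its change in bond order that O7-H9 has made at the transition state of the hydroxy member, 56%, is smaller than that at the transition state of the amino member, 67%, and the share of its change in bond order that O9-H9 has made at the transition state of the amino member, 68%, is larger than that at the transition state of the hydroxy member, 58%. Within each member, O7-H9 is further along than C4-H2 at the transition state of the hydroxy member, and at the transition state of the amino member, O7-H9 is further along than C4-H2. As for the place of the saddle point on the path, the transition state is central in both members. At the end of the step, the reaction energy in electronic energy between the minima at the two ends of the path at ωB97M-V/def2-TZVP//B3LYP-D3(BJ)/def2-SVP in the gas phase for the amino member, 1.4 kcal/mol, is higher than that for the hydroxy member, -2.7 kcal/mol.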